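What is joined to what in this step, and what sits on the atoms that react?

Start from what is drawn, `N#Cc1ccc([N:8]=[N+:3]=[N-:6])cc1.NC(=O)[CH:7]=[CH2:2]>>N#Cc1ccc([N:8]2[N:3]=[N:6][CH2:2][C@@H:7]2C(N)=O)cc1`: N8 bears a benzene ring with a cyano group para to it, C7 bears an amide group, and C2 is a methylene end.

As drawn, from left to right, this step is a 1,3-dipolar cycloaddition of an azide to an alkene.

On the left stand two molecules. In the azide, N8, N3 and N6 form a chain of three nitrogens, with a formal plus charge on the middle atom N3 and a formal minus charge on the end atom N6. In the alkene, the double bond joins C7 to C2; C7 holds one hydrogen beside its amide group, whose nitrogen carries two hydrogens.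

On the right stands one molecule, which holds every atom of both partners. No atom leaves. Two bonds form: N8-C7 joins the ring-bearing nitrogen of the azide to the amide-bearing carbon, and N6-C2 joins the other nitrogen end to the methylene carbon. N8-N3 drops to a single bond, and C7-C2 drops to a single bond. The new ring has five atoms, in the order N8, N3, N6, C2, C7: three nitrogens and two carbons. The formal charges of the azide are gone, and every atom of the product is neutral as drawn. N8 has three single bonds, to the benzene ring, N3 and C7. C7 is a stereocentre, drawn with one configuration, with bonds to N8, C2, a hydrogen and the carbonyl carbon of the amide group.

A reaction energy is the difference between the separate, relaxed molecules of the two sides; the geometries come from B3LYP-D3(BJ)/def2-SVP and stay the same at both levels; the energies are electronic, in the gas phase.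

This step's reaction energy is -29.0 kcal/mol at M06-2X/def2-TZVP and -31.8 kcal/mol at ωB97M-V/def2-TZVP, a shift of -2.8 kcal/mol.

For this class (636 counted steps), the median shift is -3.4 kcal/mol and eight of ten fall between -4.0 kcal/mol and -2.8 kcal/mol; among those counted, this step lies at the upper end of that span.

With a further step of this class in hand, the class's rule gives that step's reaction energy at ωB97M-V/def2-TZVP as the one at M06-2X/def2-TZVP less 3.4 kcal/mol, allowing 0.6 kcal/mol (how far that span reaches from its median); such a margin covers the move from one level to the other and says nothing of the error left at the second.

Worked on this step, -29.0 kcal/mol less 3.4 kcal/mol makes -32.4 kcal/mol, against -31.8 kcal/mol at ωB97M-V/def2-TZVP; the two values lie 0.6 kcal/mol apart, inside the margin.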